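`[CH2:1]=[CH:5][CH:8]=[CH2:2].CC(C)[CH:9]=[O:4]>>CC(C)[C@H:9]1[CH2:1][CH:5]=[CH:8][CH2:2][O:4]1`

`[CH2:1]=[CH:5][CH:8]=[CH2:2].C1CC1[CH:9]=[O:4]>>C1CC1[C@@H:9]1[CH2:1][CH:5]=[CH:8][CH2:2][O:4]1`

As drawn, from left to right, either reaction is a hetero-Diels-Alder reaction of a diene with a heterodienophile.

One group is the single change between the two structures: the isopropyl member has an isopropyl group on C9, and the cyclopropyl member has a cyclopropyl group, a three-carbon ring, in that place. The diene in both members is butadiene, its chain running C1, C5, C8, C2, with C1 and C2 as the methylene ends. The partner in each is an aldehyde, with C9 as the carbonyl carbon and O4 as its oxygen. The changed group is bonded directly to C9, an atom that gains a bond. In both members C1-C9 forms and C2-O4 forms. No two atoms bonded in the reactants end up unbonded. C1-C5 drops to a single bond, C8-C2 drops to a single bond, C9-O4 drops to a single bond, and C5-C8 rises to a double bond. Each product is a dihydropyran, a six-membered ring running O4, C9, C1, C5, C8, C2.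

Either member's barrier starts from the separated molecules; each structure is the one optimised in the gas phase, with the solvent model added by a single-point calculation; no lower barrier is named where the two lie within 1.0 kcal/mol; electronic energy and the level B3LYP-D3(BJ)/def2-SVP apply to every barrier here.

In the gas phase one finds a barrier of 21.7 kcal/mol for the isopropyl member and of 24.4 kcal/mol for the cyclopropyl member; the isopropyl member's is the lower by 2.7 kcal/mol.

The barriers in a conductor-like polarizable continuum model of acetonitrile are 23.2 kcal/mol for the isopropyl member and 25.4 kcal/mol for the cyclopropyl member, a gap of 2.2 kcal/mol with the isopropyl member as the lower.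

The barriers move by +1.5 kcal/mol for the isopropyl member and by +1.0 kcal/mol for the cyclopropyl member between the gas phase and the conductor-like model of acetonitrile: the gap (the cyclopropyl member's barrier less the isopropyl member's) goes from +2.7 kcal/mol to +2.2 kcal/mol and so moves by 0.5 kcal/mol.

With 501 pairs of 513 reactions of this class counted, the sizes of the moves have these medians: 0.9 kcal/mol for a barrier, 0.6 kcal/mol for a gap; for eight of ten gaps the move is 1.3 kcal/mol or less; the order that is called in the gas phase, in 350 pairs, stands in the conductor-like model of acetonitrile in 322, is turned round in none and is too close to call in 28; this pair is among those counted.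

For a further pair of this class, carry the gap over from the gas phase to the conductor-like model of acetonitrile unchanged and allow 1.3 kcal/mol, which covers eight cases of ten; against a gap's 0.6 kcal/mol, a barrier's own median move is 0.9 kcal/mol: more, but not twice as much; how true the continuum model is lies outside these numbers.

With 0.5 kcal/mol, the move of this pair's gap lies within the allowance of 1.3 kcal/mol; the pair's order holds: the isopropyl member has the lower barrier in the gas phase and in the conductor-like model of acetonitrile.

How often such an estimate holds was counted on some computed cases of the class; for further cases it may hold less often.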